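Begin at the reactant end of the path, before any bond has started to change. The reaction as drawn runs `C1CC([C:6]([CH:10]=[C:8]=[O:4])=[O:2])C1.C[C:5](C(F)(F)F)=[O:3]>>C[C@:5]1(C(F)(F)F)[O:2][C:6](C2CCC2)=[CH:10][C:8](=[O:4])[O:3]1`. The step drawn here, read from left to right, is a [4+2] cycloaddition of an alpha-oxoketene with a carbonyl compound to a 1,3-dioxin-4-one.

What do you have in front of you at this end? Two separate molecules. The one on the left is `[O:4]=[C:8]=[CH:10][C:6](=[O:2])C1CCC1`, and you can read it along its chain. O2 is double-bonded to C6, C6 is single-bonded to C10, C10 is double-bonded to C8, and C8 is double-bonded to O4. So C8 carries two double bonds, one on either side. C6 also bears the cyclobutyl group, and C10 bears a single hydrogen.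

The one on the right is `C[C:5](=[O:3])C(F)(F)F`, a ketone. Its carbonyl carbon is C5, double-bonded to O3, and C5 bears a methyl group and a trifluoromethyl group.

Which atoms have to meet? Look at the two ends of the chain. O2 at one end goes to C5, and C8 at the other end goes to O3. Two new bonds form, then: O2-C5 and C8-O3. Does either molecule lose an atom on the way? No. Every atom stays attached, and the old skeleton changes by bond order alone.

Walk through those changes one at a time. C5-O3 drops to a single bond. O2-C6 drops to a single bond. C10-C8 drops to a single bond. C6-C10 rises to a double bond. In the drawn product, C8 keeps O4 as its carbonyl oxygen.

What comes out at the other end? The product is `C[C@@:5]1(C(F)(F)F)[O:3][C:8](=[O:4])[CH:10]=[C:6](C2CCC2)[O:2]1`. Follow its ring round from C5: on to O2, then C6, C10, C8 and O3, and back to C5. The product ring has six members, two of them oxygen atoms that flank one carbon, and a third oxygen stands outside the ring on a carbonyl group.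

Now place the groups on that ring. C6 still bears the cyclobutyl group and C10 still bears its hydrogen, with C6-C10 drawn as the ring's double bond. C5 now has four single bonds: to O2, to O3, to the methyl group and to the trifluoromethyl group, and it is drawn as a stereocentre.

A bond's progress is the share made of its change in Wiberg bond order from end to end of the path; the energies, electronic, in the gas phase, at B3LYP-D3(BJ)/def2-SVP, count from the complex of the two partners. This step's barrier is 5.1 kcal/mol and its reaction energy -23.8 kcal/mol. The saddle point in numbers: O2-C5 2.04 Å (bond order 0.25) and C8-O3 2.07 Å (bond order 0.21). At the saddle point the two forming bonds have come 24% of their way on the mean; its class, 91 steps computed alike, has a median of 24%, with eight of ten from 21% to 31%: this step lies inside that span. These steps split at their median reaction energy, -23.1 kcal/mol: the more downhill half has its saddle points at a median of 23%, the other half at 27%: in this class the bonds have come less far at the saddle points of the more downhill steps; this step is of the more downhill half. Its class beside two others computed alike, in the order of their median reaction energies; each gives that median and the median of how far the bonds have come at the saddle points: 88 steps of the kind an allylboration of an aldehyde: -35.9 kcal/mol, 38%; this step's own class, 91 steps: -23.1 kcal/mol, 24%; 383 steps of the kind an azide-tetrazole ring closure: +0.9 kcal/mol, 36%. Within 7 points of the median of this step's class: there lie eight of ten or more of its steps, and so much a next step of the class has to allow for; less far the more downhill that next step is. At the more reliable ωB97M-V/def2-TZVP the median reaction energy for the azide-tetrazole ring closure would be about -5 kcal/mol in place of +0.9 kcal/mol, so over half of the steps counted for it are downhill, not uphill.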